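The ring in which the bonds change is a ring of five reacting atoms at the saddle point, three of them from one molecule and two from the other, in the reaction `C=C[C:1]#[N+:3][O-:2].CC(C)(Br)[CH:8]=[O:4]>>C=C[C:1]1=[N:3][O:2][C@H:8](C(C)(C)Br)[O:4]1`. As drawn, from left to right, this step is a 1,3-dipolar cycloaddition of a nitrile oxide to a carbonyl group. The nitrile oxide `C=C[C:1]#[N+:3][O-:2]` has the chain C1, N3, O2: C1 is joined to N3 by a triple bond, N3 carries a formal positive charge, and O2, singly bonded to N3, carries a formal negative charge. Beyond this chain, C1 bears a vinyl group, whose carbon-carbon double bond is absent from the list of bonds that change. The aldehyde `CC(C)(Br)[CH:8]=[O:4]` has its carbonyl group between C8 and O4. C8 also bears one hydrogen and a carbon with two methyl groups and a bromine atom, and the carbon-bromine bond on that neighbouring carbon stays intact as drawn. Two bonds form, and they pair the atoms crosswise: C1-O4 joins the nitrile carbon to the carbonyl oxygen, and O2-C8 joins the oxide oxygen to the carbonyl carbon. No bond breaks outright. C1-N3, triple as drawn in the nitrile oxide, stands as a double bond in the product, and O4-C8 drops to a single bond. No atom leaves, and no hydrogen moves. The product `C=C[C:1]1=[N:3][O:2][C@H:8](C(C)(C)Br)[O:4]1` has a new five-membered ring of C1, N3, O2, C8 and O4, with no formal charge on N3 or O2. C1 now bears N3, O4 and the vinyl group. C8 now bears O2, O4, its hydrogen and the bromine-bearing carbon, and it is a stereocentre, drawn with one configuration. Both barriers count from the separated molecules, at B3LYP-D3(BJ)/def2-SVP, with geometries and harmonic frequencies of that level, as ideal gases at 298.15 K and 1 atm each; in this class two molecules meet at the saddle point. The Gibbs free energy of activation is the electronic barrier plus the changes in zero-point energy and thermal enthalpy, plus the entropy term, which is minus the temperature times the change in entropy. In electronic energy 6.3 kcal/mol, in free energy 20.5 kcal/mol: this reaction's correction comes to +14.2 kcal/mol. Two molecules become one unit at the saddle point, so free motion turns into vibration: the entropy term alone comes to +13.7 kcal/mol. 47 reactions of the class are counted: their median correction is +13.7 kcal/mol, and four of five run from +12.7 kcal/mol to +14.8 kcal/mol; here it lies inside that range. Adding 13.7 kcal/mol to the electronic barrier of each of these reactions gave the one in free energy to within 1.1 kcal/mol in at least four cases in five: the margin to keep. Here: 20.0 kcal/mol by the sum, 20.5 kcal/mol by the calculation: 0.5 kcal/mol apart, inside the margin.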